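`[CH2:5]=[N+:9]=[N-:8].CC(=O)OC[C:4]1=[CH:7]CCCC1`

Start with the ring of five reacting atoms at the saddle point: C5, N9, N8, C7 and C4. You need the structures behind those labels, so here is the step as drawn: `[CH2:5]=[N+:9]=[N-:8].CC(=O)OC[C:4]1=[CH:7]CCCC1>>CC(=O)OC[C@@:4]12CCCC[C@@H:7]1[N:8]=[N:9][CH2:5]2`. The step drawn here, read from left to right, is a 1,3-dipolar cycloaddition of a diazo compound to an alkene.

What do you see on the left? C5 is the carbon end of the diazo compound, bonded to N9, and N8 is its terminal nitrogen. C4 and C7 are the two alkene carbons of a six-membered ring. C4 also carries the side chain, a methylene group that holds the acetate ester, and C7 carries a hydrogen.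

Which bonds must form? Two: C5-C4 forms and N8-C7 forms. What happens to the drawn double bonds? C4-C7 drops to a single bond, and C5-N9 drops to a single bond as well. On the right, the six-membered ring shares C4 and C7 with a new five-membered ring, and that ring holds a nitrogen-nitrogen double bond.

Where do the structures come from? The saddle point and the minima on both sides were optimised at B3LYP-D3(BJ)/def2-SVP. Every other level in this case is a single point on those geometries. What happens to the barrier when you leave the level of the geometry? And how high is it at each level? What follows is electronic energy at B3LYP-D3(BJ)/def2-SVP in the gas phase, with each barrier counted from the separated molecules, wherever nothing else is named.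

Let us take the shifts before the barriers, one level at a time. Take the first single point, and the calculation says that in electronic energy in the gas phase, the change from B3LYP-D3(BJ)/def2-SVP to PBE0-D3(BJ)/def2-TZVP//B3LYP-D3(BJ)/def2-SVP raises the barrier, counted from the separated molecules, by 1.5 kcal/mol. What about the second single point? Here the calculation finds that in electronic energy in the gas phase, the change from B3LYP-D3(BJ)/def2-SVP to ωB97X-D/def2-SVP//B3LYP-D3(BJ)/def2-SVP raises the barrier, counted from the separated molecules, by 3.3 kcal/mol. And the third? Computed the same way, in electronic energy in the gas phase, the change from B3LYP-D3(BJ)/def2-SVP to ωB97X-D/6-311+G(d,p)//B3LYP-D3(BJ)/def2-SVP raises the barrier, counted from the separated molecules, by 3.5 kcal/mol.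

Now for the barriers themselves, in the same order of levels. What is your starting value? The optimised saddle point gives the step a barrier that comes to 16.4 kcal/mol above the separated molecules, in electronic energy at B3LYP-D3(BJ)/def2-SVP in the gas phase. The first single point gives it a barrier that comes to 17.9 kcal/mol above the separated molecules, in electronic energy at PBE0-D3(BJ)/def2-TZVP//B3LYP-D3(BJ)/def2-SVP in the gas phase. The second gives it a barrier that comes to 19.7 kcal/mol above the separated molecules, in electronic energy at ωB97X-D/def2-SVP//B3LYP-D3(BJ)/def2-SVP in the gas phase. The third gives it a barrier that comes to 19.9 kcal/mol above the separated molecules, in electronic energy at ωB97X-D/6-311+G(d,p)//B3LYP-D3(BJ)/def2-SVP in the gas phase.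

What about the other end of the path, the product set against the reactants? Keep the order of levels. The relaxed minima give the step a -32.5 kcal/mol reaction energy between the separate, relaxed molecules of the two sides, in electronic energy at B3LYP-D3(BJ)/def2-SVP in the gas phase. The first single point gives it a -37.2 kcal/mol reaction energy between the separate, relaxed molecules of the two sides, in electronic energy at PBE0-D3(BJ)/def2-TZVP//B3LYP-D3(BJ)/def2-SVP in the gas phase. The second gives it a -39.9 kcal/mol reaction energy between the separate, relaxed molecules of the two sides, in electronic energy at ωB97X-D/def2-SVP//B3LYP-D3(BJ)/def2-SVP in the gas phase. The third gives it a -38.5 kcal/mol reaction energy between the separate, relaxed molecules of the two sides, in electronic energy at ωB97X-D/6-311+G(d,p)//B3LYP-D3(BJ)/def2-SVP in the gas phase.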